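Question: for the step `C[CH:5]1[O:9]N[C:2](=O)[CH:4]1N>>C/[CH:5]=[CH:4]/N.O=[C:2]1N[O:9]1`, what barrier does the calculation find, and what allowance does that give for a next step of its class?

The steps classed with this one are steps that start from one molecule, taken from two public data sets and computed anew; they share one pattern of bonds with it: a carbon-oxygen bond forms, a carbon-carbon bond breaks, a carbon-oxygen bond breaks and a carbon-carbon single bond becomes a double bond. The class takes in which changing bonds share an atom and leaves out all else in a structure; in size the members go up to 10 non-hydrogen atoms.

C2-O9 has to be made, and C4-C2 and C5-O9 have to be broken, while C5-C4 rises to a double bond. The reactant is a saturated five-membered ring that runs from C5 through O9, a ring nitrogen bearing one hydrogen, C2 and C4, and back to C5. O9 is bonded to C5 and to that nitrogen, which is also bonded to C2. C2 is a carbonyl carbon, with its oxygen outside the ring. C4 carries an amino group and one hydrogen, and C5 carries a methyl group and one hydrogen. The two breaks cut the ring into two fragments: C5 with C4, and C2 with the nitrogen and O9. At the saddle point, C2, O9, C5 and C4 form a ring of four atoms. In `C/[CH:5]=[CH:4]/N`, the methyl group on C5 and the amino group on C4 stand trans across the new double bond. In `O=[C:2]1N[O:9]1`, C2-O9 closes a new three-membered ring with the nitrogen, and C2 bears its carbonyl oxygen there too.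

On geometries from B3LYP-D3(BJ)/def2-SVP throughout: electronic energies in the gas phase, with barriers from the minimum at the reactant end of the path. From B3LYP-D3(BJ)/def2-SVP to ωB97M-V/def2-TZVP this step's barrier goes from 80.3 kcal/mol to 82.4 kcal/mol: by +2.1 kcal/mol. Of its class 343 steps are computed alike: for them that move has a median of +3.6 kcal/mol, and eight of ten lie between +0.9 kcal/mol and +6.6 kcal/mol: this step lies inside that span. The barrier at ωB97M-V/def2-TZVP of a next step computed alike is estimated by its barrier at B3LYP-D3(BJ)/def2-SVP with the class's median added, give or take 3.0 kcal/mol: eight of ten or more of the counted steps lay inside. With nothing added this step's barriers at B3LYP-D3(BJ)/def2-SVP and at ωB97M-V/def2-TZVP lie 2.1 kcal/mol apart; once the median is added the distance is 1.5 kcal/mol (the sum: 83.9 kcal/mol): within the allowance. The 343 steps counted include this step.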